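`N#CC[N:8]=[N+:4]=[N-:5].COC(=O)[C:1]#[C:9]C(F)(F)F`

You have to make N8-C9 and N5-C1, and you have to give up the triple bond C9-C1, in this reaction: `N#CC[N:8]=[N+:4]=[N-:5].COC(=O)[C:1]#[C:9]C(F)(F)F>>COC(=O)[c:1]1[n:5][n:4][n:8](CC#N)[c:9]1C(F)(F)F`. The step drawn here, read from left to right, is a 1,3-dipolar cycloaddition of an azide to an alkyne.

What stands on the left? Two separate molecules. One is an azide, a chain of three nitrogens, N8, N4 and N5, drawn with two double bonds in a row, a formal plus charge on the central N4 and a formal minus charge on the terminal N5. N8, at the other end of the chain, carries a methylene group, and that methylene carries a cyano group. The other molecule is an alkyne. C1 bears a methyl ester group and C9 bears a trifluoromethyl group.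

What stands on the right? One molecule, drawn with no formal charges. It contains a five-membered ring of three nitrogens and two carbons. Which end of the azide meets which end of the alkyne? The new bond N8-C9 joins the nitrogen with the methylene group to the carbon with the trifluoromethyl group. The new bond N5-C1 joins the terminal nitrogen to the carbon with the ester group.

Does any pair of bonded atoms come apart? No: two bonds form and none breaks outright, and C1 and C9 are still bonded to each other as ring neighbours. You now find the ester group, the trifluoromethyl group and the methylene group on three consecutive ring atoms, C1, C9 and N8.

Throughout this class two molecules become one; a reaction energy here is the product side's energy less the reactant side's, taken between the separate, relaxed molecules of the two sides; the level is B3LYP-D3(BJ)/def2-SVP in the gas phase, for geometries and harmonic frequencies too; free energies are for ideal gases at 298.15 K, each species at 1 atm. The correction of this step is +20.5 kcal/mol: its reaction energy is -77.8 kcal/mol in electronic energy and -57.3 kcal/mol in free energy. +17.4 kcal/mol is the entropy term by itself: two freely moving molecules have become one, which trades translation and rotation for vibration; the remaining +3.1 kcal/mol of the correction comes from zero-point energy and thermal enthalpy. Class aside, over 22,021 computed steps in which two molecules become one, none larger than 28 non-hydrogen atoms, the corrections have their median at +18.1 kcal/mol; +16.1 kcal/mol to +19.7 kcal/mol holds four in five; so a step of no known class is estimated by its electronic reaction energy plus 18.1 kcal/mol, with 2.0 kcal/mol as the margin. The margin is too narrow for some kinds of joining, though, whose correction is only about 15 kcal/mol. Within the class, over 427 counted steps, the correction has its median at +18.3 kcal/mol; +16.9 kcal/mol to +19.8 kcal/mol holds four of five; the step told here stands over that range. For a further step of the class: add 18.3 kcal/mol to its electronic reaction energy to obtain the one in free energy; margin 1.5 kcal/mol, as far as that range reaches from the median; such a margin covers the correction alone and says nothing of how accurate either reaction energy is. For this step the count of molecules alone leads to -59.7 kcal/mol, the calculation to -57.3 kcal/mol: a gap of 2.4 kcal/mol, outside the count's margin of 2.0 kcal/mol. Worked with the class's median, -77.8 kcal/mol plus 18.3 kcal/mol comes to -59.5 kcal/mol, 2.2 kcal/mol from the computed -57.3 kcal/mol, outside the class's margin of 1.5 kcal/mol; the nearer estimate is the class's.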